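`[CH2:2]=[NH+:6][CH2-:9].c1csc([C:4]#[CH:7])c1>>c1csc([C:4]2=[CH:7][CH2:2][NH:6][CH2:9]2)c1`

`[CH2:2]=[NH+:6][CH2-:9].COc1ccc([C:4]#[CH:7])cc1>>COc1ccc([C:4]2=[CH:7][CH2:2][NH:6][CH2:9]2)cc1`

Taken from left to right as drawn, the one reaction is a 1,3-dipolar cycloaddition of an azomethine ylide to an alkyne and so is the other.

The single change between the two structures is the group on C4: a 2-thienyl ring in the 2-thienyl member, a 4-methoxyphenyl ring in the 4-methoxyphenyl member. On the left-hand side of each reaction stand two separate molecules. One is the same in both members: the azomethine ylide, a chain of C2, N6 and C9 with a positive charge on N6 and a negative charge on C9. The other is a terminal alkyne, with a triple bond between C4 and C7 and a hydrogen on C7. On the right-hand side stands one neutral molecule, a five-membered ring of C2, N6, C9, C4 and C7. In both reactions the right-hand side has two bonds that the left-hand side has not: C2-C7 and C9-C4. No link between two atoms is gone outright: C2-N6 drops to a single bond, and C7-C4 drops to a double bond. The changed group sits directly on C4, an atom whose bonds change, on both sides: on the left as a substituent of the alkyne carbon, on the right as a substituent of a ring carbon of that double bond. The sulfur of the 2-thienyl ring stands beside the ring carbon bound to C4; the methoxy group of the 4-methoxyphenyl ring stands on the ring carbon opposite the one bound to C4.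

Two reaction energies within 1.0 kcal/mol of each other are too close to call; otherwise the more negative one is named as the lower; for both members the reaction energy is taken between the separate, relaxed molecules of the two sides, right-hand side less left-hand side; the same structures, those optimised at B3LYP-D3(BJ)/def2-SVP, are used at both levels; neither the kind of energy nor the medium changes: each number is an electronic reaction energy in the gas phase.

The 2-thienyl member has a reaction energy of -84.9 kcal/mol at M06-2X/def2-TZVP, the 4-methoxyphenyl member one of -83.0 kcal/mol: the 2-thienyl member is lower in reaction energy by 1.9 kcal/mol.

Taken at ωB97M-V/def2-TZVP, the reaction energy is -88.8 kcal/mol in the 2-thienyl member's case and -87.0 kcal/mol in the 4-methoxyphenyl member's; the 2-thienyl member's reaction energy is the lower of the two, by 1.8 kcal/mol.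

The difference, the 4-methoxyphenyl member's reaction energy less the 2-thienyl member's, is what a formal exchange would cost or give: the 4-methoxyphenyl member's reaction forwards together with the 2-thienyl member's backwards.

Between M06-2X/def2-TZVP and ωB97M-V/def2-TZVP the shifts in reaction energy are -3.9 kcal/mol for the 2-thienyl member, -4.0 kcal/mol for the 4-methoxyphenyl member; with its sign, the difference is +1.9 kcal/mol before and +1.8 kcal/mol after the change, 0.1 kcal/mol apart.

In this class, where 545 pairs of 374 reactions are counted, signs aside, the median is 5.4 kcal/mol for a reaction energy's shift and 0.3 kcal/mol for a difference's change, and 0.9 kcal/mol bounds the change in eight pairs out of ten; 467 pairs can be ranked at M06-2X/def2-TZVP, and at ωB97M-V/def2-TZVP the ranking is unchanged in 461, reversed in none and lost, as too close, in 6; that count includes this pair.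

If a further pair from the class is to be judged, the difference at M06-2X/def2-TZVP serves as the estimate at ωB97M-V/def2-TZVP, to within 0.9 kcal/mol eight times out of ten; in 461 of the 467 ranked pairs the lower member stays the same; single reaction energies are shifted at least twice as much, 5.4 kcal/mol against 0.3 kcal/mol in the median; the counts compare one setting with the other and give no verdict on either level.

Carried over unchanged, this pair's difference would be off by 0.1 kcal/mol, within the 0.9 kcal/mol allowed; and the 2-thienyl member keeps the lower reaction energy from M06-2X/def2-TZVP to ωB97M-V/def2-TZVP.

How often such an estimate holds was counted on some computed cases of the class; for further cases it may hold less often.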